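`CC(C)c1ccccc1[C:5]1=[CH:3][C:8](=[O:1])[C:10](=[O:2])[O:7]1>>CC(C)c1ccccc1[C:5]([CH:3]=[C:8]=[O:1])=[O:7].[C-:10]#[O+:2]`

`c1ccc([C:5]2=[CH:3][C:8](=[O:1])[C:10](=[O:2])[O:7]2)c(C2OCCO2)c1>>c1ccc([C:5]([CH:3]=[C:8]=[O:1])=[O:7])c(C2OCCO2)c1.[C-:10]#[O+:2]`

The pair shown is made of two reactions of a single class: each time, from left to right as drawn, a loss of carbon monoxide from a furan-2,3-dione to an alpha-oxoketene.

Both reactions share one core. The left-hand side is a single molecule with a five-membered ring of O7, C5, C3, C8 and C10, and the right-hand side is two molecules, an open-chain alpha-oxoketene and carbon monoxide. On the left, C8 and C10 carry the carbonyl oxygens O1 and O2, and C5 carries a benzene ring. Two bonds break, O7-C10 and C10-C8, and the five-membered ring is gone on the right-hand side. C10 and O2 make up the carbon monoxide molecule, with a formal negative charge on C10 and a formal positive charge on O2; C10-O2 rises to a triple bond. O7-C5 rises to a double bond, which makes O7 a ketone oxygen on C5. C3-C5 drops to a single bond. C8-C3 rises to a double bond, and C3 and O1 are the two neighbours of C8 on the right. No pair of atoms that is unbonded on the left is bonded on the right.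

The one changed group is a substituent on the benzene ring. In the isopropyl member it is an isopropyl group, bonded through its central carbon. In the 1,3-dioxolan-2-yl member it is a five-membered ring with two oxygen atoms, bonded through the carbon between them. On each side of each reaction, the group stands on the ring carbon ortho to the carbon bonded to C5. That ring carbon is neither an atom whose bonds change nor next to one, which places the group further off.

Which member has the lower, that is the more negative, reaction energy is said only for differences above 1.0 kcal/mol; the level B3LYP-D3(BJ)/def2-SVP and the gas phase are common to the four reaction energies; one definition serves both members: right-hand side less left-hand side, taken between the separate, relaxed molecules of the two sides; the same structures, optimised at B3LYP-D3(BJ)/def2-SVP, are used for both kinds of energy, and the harmonic frequencies come from that level; in the free energies the temperature is 298.15 K and each molecule is an ideal gas at 1 atm; two product molecules have more free motion than the one reactant had, and only the free energy counts that gain of entropy.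

In electronic energy the reaction energy of the isopropyl member is 21.4 kcal/mol and that of the 1,3-dioxolan-2-yl member 22.1 kcal/mol: too close to call, the difference being 0.7 kcal/mol.

For the reaction energy in free energy the calculation returns 5.5 kcal/mol for the isopropyl member and 6.7 kcal/mol for the 1,3-dioxolan-2-yl member, so that the isopropyl member lies 1.2 kcal/mol lower.

On paper, the 1,3-dioxolan-2-yl member's reaction forwards and the isopropyl member's backwards add up to an exchange, whose energy is the 1,3-dioxolan-2-yl member's reaction energy less the isopropyl member's.

From electronic energy to free energy, -15.9 kcal/mol is the shift of the isopropyl member's reaction energy and -15.4 kcal/mol that of the 1,3-dioxolan-2-yl member's; the difference was +0.7 kcal/mol and becomes +1.2 kcal/mol: a change of 0.5 kcal/mol.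

For 341 counted pairs from 235 reactions of the class, by size, reaction energies shift by 15.7 kcal/mol in the median and differences change by 0.3 kcal/mol; eight in ten differences change by no more than 0.6 kcal/mol; a lower member can be named in electronic energy in 196 pairs: in free energy the same member is lower in 188, the other in none, and the call is too close in 8; this pair is one of the pairs counted for the class.

On a further pair from this class, no correction is applied: the difference in electronic energy is taken over in free energy, and eight times out of ten that misses by 0.6 kcal/mol or less; of the 196 ranked pairs the ranking survives in 188; one reaction energy alone shifts by 15.7 kcal/mol in the median, at least double the 0.3 kcal/mol of a difference; what is measured is the change of the kind of energy, not the error of the harmonic treatment.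

In this pair the difference changes by 0.5 kcal/mol, within the rule's 0.6 kcal/mol; and a ranking is possible in free energy (the isopropyl member lower) but not in electronic energy.

How often such an estimate holds was counted on some computed cases of the class; for further cases it may hold less often.

On the same geometries the more reliable ωB97M-V/def2-TZVP gives electronic reaction energies of +13.6 kcal/mol for the isopropyl member and +14.4 kcal/mol for the 1,3-dioxolan-2-yl member. In free energy that makes -2.3 kcal/mol for the isopropyl member, which is downhill, not uphill.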